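Consider the rearrangement `C[C:2](=[CH2:8])[NH:3][OH:5]>>C[C:2]([CH3:8])=[NH+:3][O-:5]`, in which one molecule gives one molecule. How high is the barrier, and what is the reaction energy? Give both in the following convention. The RGD1 data set reports no path followed from this saddle point at a DFT level; it assigned the saddle point to this reaction with a trained classifier. The saddle point and the energies are the set's: electronic energies at B3LYP-D3/TZVP in the gas phase, each side as the set optimised it. Ours, at B3LYP-D3(BJ)/def2-SVP on the set's geometries, are the bond orders (Wiberg, IAO basis) and the IAO charges.

Which bonds change? In the reactant H5 is bonded to O5, and C8 is a methylene end doubly bonded to C2. In the product the former H5 is bonded to C8, which has become part of a methyl group, while O5 carries a formal negative charge and N3 a formal positive one. O5-H5 breaks and C8-H5 forms. C2-C8 drops to a single bond, and N3-C2 rises to a double bond.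

What kind of transition state does this require? H5, O5, N3, C2 and C8 are the reacting atoms, and at the saddle point they form a ring of five atoms.

Where is H5 between its two partners? The optimised saddle point has C8-H5 at 1.45 Å and O5-H5 at 1.27 Å at the transition state.

How far has each of the two bonds to H5 come? On the shares of change: C8-H5 has made 47% of its change in bond order, and O5-H5 has made 49% of its change in bond order. On the comparison of the two: O5-H5 and C8-H5 are about equally far along at the transition state.

What has become of the two bonds of the carbon-nitrogen skeleton? The calculation finds an N3-C2 bond order of 1.42 at the transition state and a C2-C8 bond order of 1.31.

How high is the climb? The computed result is a barrier of 27.8 kcal/mol above the reactant.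

How do the two sides compare in energy? The step comes out with a reaction energy of -6.3 kcal/mol.

What does the way back cost? The back reaction faces a reverse barrier of 34.1 kcal/mol above the product.

The answer: a barrier of 27.8 kcal/mol above the reactant at B3LYP-D3/TZVP; a reaction energy of -6.3 kcal/mol at B3LYP-D3/TZVP.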